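In the azide `COC(=O)[N:9]=[N+:6]=[N-:3]`, N9 carries a methoxycarbonyl group, N6 stands in the middle of the chain and N3 at its end. In the alkyne `C1COC([C:4]#[CH:7])O1`, C4 carries a dioxolane ring through the ring carbon between the two oxygens, and C7 carries one hydrogen. The product `COC(=O)[n:9]1[n:6][n:3][c:4](C2OCCO2)[cH:7]1` keeps both groups: the methoxycarbonyl group stands on N9 and the dioxolane ring on C4. Two new bonds form, N9-C7 and N3-C4. The new ring of the product has five members, three nitrogen and two carbon atoms. As drawn, from left to right, this step is a 1,3-dipolar cycloaddition of an azide to an alkyne.

The forecaster reasoned that the methoxycarbonyl group on N9 would withdraw electron density from the azide. It expected a better electrophilic partner than a plain alkyl azide, and it thought the barrier should be trimmed somewhat. The alkyne was expected to be neither strongly activated nor deactivated by its acetal substituent. The forecaster judged that uncatalysed additions of this kind would remain intrinsically slow. On the energy of the step, the forecaster reasoned that pi bonds of both partners would be traded for two new sigma bonds and the new ring. It concluded that the step would be strongly exothermic.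

The setting, unless another is named: electronic energy, ωB97M-V/def2-TZVP//B3LYP-D3(BJ)/def2-SVP, the gas phase, with a barrier measured from the complex of the two partners. The climb over the saddle point comes first. The calculation gives a barrier of 25.5 kcal/mol at ωB97M-V/def2-TZVP//B3LYP-D3(BJ)/def2-SVP in the gas phase, in electronic energy, above the complex of the two partners. The blind forecast of 22.0 kcal/mol for the barrier in electronic energy above the complex of the two partners at ωB97M-V/def2-TZVP//B3LYP-D3(BJ)/def2-SVP in the gas phase turned out 3.5 kcal/mol too low. The kind of energy can now change step by step, starting from this bare electronic energy. With zero-point energy the saddle point has a barrier of 25.2 kcal/mol at ωB97M-V/def2-TZVP//B3LYP-D3(BJ)/def2-SVP in the gas phase, in electronic energy with zero-point energy, above the complex of the two partners. Enthalpy comes next, with a barrier of 24.6 kcal/mol at ωB97M-V/def2-TZVP//B3LYP-D3(BJ)/def2-SVP in the gas phase, in enthalpy, above the complex of the two partners. Free energy in the harmonic treatment then stands at a barrier of 25.8 kcal/mol at ωB97M-V/def2-TZVP//B3LYP-D3(BJ)/def2-SVP in the gas phase, in free energy (harmonic, 1 atm), above the complex of the two partners. The treatment of low modes after Grimme gives each vibration an entropy between that of a harmonic oscillator and that of a free rotor, closer to the rotor the softer the vibration, while zero-point energy and enthalpy stay harmonic. With that treatment the saddle point has a barrier of 25.8 kcal/mol at ωB97M-V/def2-TZVP//B3LYP-D3(BJ)/def2-SVP in the gas phase, in free energy (low modes after Grimme, 1 atm), above the complex of the two partners. The standard state is the final change, and the saddle point then has a barrier of 25.8 kcal/mol at ωB97M-V/def2-TZVP//B3LYP-D3(BJ)/def2-SVP in the gas phase, in free energy (low modes after Grimme, 1 M), above the complex of the two partners.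

Where the step leads is the remaining question. The step shows a reaction energy of -60.9 kcal/mol at B3LYP-D3(BJ)/def2-SVP in the gas phase, in electronic energy, between the minima at the two ends of the path. It also shows a reaction energy of -62.3 kcal/mol at ωB97M-V/def2-TZVP//B3LYP-D3(BJ)/def2-SVP in the gas phase, in electronic energy, between the minima at the two ends of the path. The blind forecast of -62.0 kcal/mol for the reaction energy in electronic energy between the minima at the two ends of the path at ωB97M-V/def2-TZVP//B3LYP-D3(BJ)/def2-SVP in the gas phase turned out 0.3 kcal/mol too high, which counts as a hit.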